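`CCOC1=[CH:7][C@:4]2(C)[N:10]=[N:9][C@H:5]1[N:1]=[N:2]2`

A: C4 carries a methyl group and C5 a hydrogen. The carbon beside C5 bears the ethoxy group and is double-bonded to C7, and C7 is bonded to C4.

B: And what ties C4 and C5 together besides that?

A: A bridge of two double-bonded nitrogens: N1 sits on C5 and N2 on C4. N9 and N10 form the other nitrogen pair, between C5 and C4. The step as drawn is `CCOC1=[CH:7][C@:4]2(C)[N:10]=[N:9][C@H:5]1[N:1]=[N:2]2>>CCOc1[cH:5][n:9][n:10][c:4](C)[cH:7]1.[N:1]#[N:2]`.

B: So C4-N2 breaks, N1-C5 breaks, and N1 and N2 leave as dinitrogen. The remaining atoms stay as a six-membered aromatic ring with the methyl and ethoxy groups still on it.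

A: The step drawn here, read from left to right, is a retro-Diels-Alder loss of dinitrogen from the bicyclic adduct of an azine and an alkyne.

B: What would one expect from these structures alone?

A: The forecaster reasoned that the two bonds joining the nitrogen bridge to C4 and C5 were weak. It reasoned that bridges of this kind would lose dinitrogen readily. It thought that the aromatic ring would be felt as the bonds lengthened. The forecaster judged that the aromatic ring and the triple bond of dinitrogen would both release energy.

B: How high is the climb, then?

A: Energies are given in electronic energy at ωB97M-V/def2-TZVP//B3LYP-D3(BJ)/def2-SVP in the gas phase, unless something else is named, and a barrier is counted from the reactant at its lowest located minimum. The calculation finds a barrier of 3.3 kcal/mol in electronic energy above the reactant at its lowest located minimum at ωB97M-V/def2-TZVP//B3LYP-D3(BJ)/def2-SVP in the gas phase. The blind forecast of 14.0 kcal/mol for the barrier in electronic energy above the reactant at its lowest located minimum at ωB97M-V/def2-TZVP//B3LYP-D3(BJ)/def2-SVP in the gas phase was 10.7 kcal/mol too high.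

B: Now the other kinds of energy, from the bare electronic one onward.

A: Zero-point energy is the vibrational energy that a molecule keeps even at absolute zero. With that term included, the step has a barrier of 2.6 kcal/mol in electronic energy with zero-point energy above the reactant at its lowest located minimum at ωB97M-V/def2-TZVP//B3LYP-D3(BJ)/def2-SVP in the gas phase.

B: Enthalpy?

A: That route gives a barrier of 2.5 kcal/mol in enthalpy above the reactant at its lowest located minimum at ωB97M-V/def2-TZVP//B3LYP-D3(BJ)/def2-SVP in the gas phase.

B: And free energy?

A: The harmonic treatment yields a barrier of 2.7 kcal/mol in free energy (harmonic, 1 atm) above the reactant at its lowest located minimum at ωB97M-V/def2-TZVP//B3LYP-D3(BJ)/def2-SVP in the gas phase. Treating the low modes after Grimme yields a barrier of 2.8 kcal/mol in free energy (low modes after Grimme, 1 atm) above the reactant at its lowest located minimum at ωB97M-V/def2-TZVP//B3LYP-D3(BJ)/def2-SVP in the gas phase.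

B: And the standard state?

A: The harmonic treatment has a barrier of 2.7 kcal/mol in free energy (harmonic, 1 M) above the reactant at its lowest located minimum at ωB97M-V/def2-TZVP//B3LYP-D3(BJ)/def2-SVP in the gas phase. The Grimme treatment has a barrier of 2.8 kcal/mol in free energy (low modes after Grimme, 1 M) above the reactant at its lowest located minimum at ωB97M-V/def2-TZVP//B3LYP-D3(BJ)/def2-SVP in the gas phase.

B: What about other levels on the same geometries?

A: The barrier in electronic energy above the reactant at its lowest located minimum in the gas phase, always with the saddle point and the minima on both sides as optimised at B3LYP-D3(BJ)/def2-SVP, comes to 2.0 kcal/mol at B3LYP-D3(BJ)/def2-SVP, 3.2 kcal/mol at PBE0-D3(BJ)/def2-TZVP, 3.2 kcal/mol at ωB97X-D/def2-TZVP and 3.3 kcal/mol at ωB97M-V/def2-TZVP. In electronic energy in the gas phase, the change from B3LYP-D3(BJ)/def2-SVP to PBE0-D3(BJ)/def2-TZVP//B3LYP-D3(BJ)/def2-SVP raises the barrier, counted from the reactant at its lowest located minimum, by 1.2 kcal/mol. Likewise, in electronic energy in the gas phase, the change from B3LYP-D3(BJ)/def2-SVP to ωB97X-D/def2-TZVP//B3LYP-D3(BJ)/def2-SVP raises the barrier, counted from the reactant at its lowest located minimum, by 1.2 kcal/mol.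

B: Does a continuum solvent matter?

A: Going from the gas phase to a conductor-like polarizable continuum model of acetonitrile at B3LYP-D3(BJ)/def2-SVP, in electronic energy, moves the barrier, counted from the reactant at its lowest located minimum, by 0.0 kcal/mol, which counts as about the same. Going from the gas phase to the SMD (solvation model based on density) continuum model of acetonitrile at B3LYP-D3(BJ)/def2-SVP, in electronic energy, moves the barrier, counted from the reactant at its lowest located minimum, by 0.2 kcal/mol, which counts as about the same. For the other solvent, going from the gas phase to a conductor-like polarizable continuum model of toluene at B3LYP-D3(BJ)/def2-SVP, in electronic energy, moves the barrier, counted from the reactant at its lowest located minimum, by 0.0 kcal/mol, which counts as about the same. Going from the gas phase to the SMD (solvation model based on density) continuum model of toluene at B3LYP-D3(BJ)/def2-SVP, in electronic energy, moves the barrier, counted from the reactant at its lowest located minimum, by 0.2 kcal/mol, which counts as about the same.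

B: Where does the step lead?

A: The path ends with a reaction energy in electronic energy between the minima at the two ends of the path at B3LYP-D3(BJ)/def2-SVP in the gas phase that comes to -64.6 kcal/mol. The calculation has a reaction energy in electronic energy between the minima at the two ends of the path at ωB97M-V/def2-TZVP//B3LYP-D3(BJ)/def2-SVP in the gas phase that comes to -65.0 kcal/mol. It reports a reaction energy in electronic energy between the separate, relaxed molecules of the two sides at ωB97M-V/def2-TZVP//B3LYP-D3(BJ)/def2-SVP in the gas phase that comes to -63.1 kcal/mol. The blind forecast of -62.0 kcal/mol for the reaction energy in electronic energy between the separate, relaxed molecules of the two sides at ωB97M-V/def2-TZVP//B3LYP-D3(BJ)/def2-SVP in the gas phase was 1.1 kcal/mol too high, which counts as a hit.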